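`FC(F)(F)[C:1]1=[CH:2]CCC1.C[C:7](=[O:3])[O:9][OH:5]`

The trifluoromethyl group sits on C1, one end of the ring double bond, and C2, the other end, bears a single hydrogen. In the peracid, O5 bears H5 and is bonded to O9. O9 sits on C7, whose carbonyl oxygen is O3.

What does the step do to these atoms? It is drawn as `FC(F)(F)[C:1]1=[CH:2]CCC1.C[C:7](=[O:3])[O:9][OH:5]>>FC(F)(F)[C@:1]12CCC[C@H:2]1[O:5]2.C[C:7]([OH:3])=[O:9]`. The step drawn here, read from left to right, is an epoxidation of an alkene by a peracid (the Prilezhaev reaction). C1-O5 forms, C2-O5 forms, H5-O3 forms, O5-O9 breaks and O5-H5 breaks. C1-C2 drops to a single bond, C7-O3 drops to a single bond, and O9-C7 rises to a double bond.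

How high should the climb be, and how far down should the step lead? The forecaster judged the alkene electron-poor. It reasoned that the peracid would attack the double bond as an electrophile, so that electron density there would lower the barrier. It thought the ring carbons would make the alkene reactive, but it thought the trifluoromethyl group would largely cancel that advantage. The barrier was expected to exceed that of a plain cyclic alkene. The forecaster expected the step to run downhill. It reasoned that strong carbon-oxygen bonds would replace a weak oxygen-oxygen bond and a carbon-carbon pi bond. It thought the new fused ring would reduce that release, and it thought the trifluoromethyl group would do the same.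

What does the calculation say about the climb? The level is ωB97M-V/def2-TZVP//B3LYP-D3(BJ)/def2-SVP in the gas phase, the energies are given in electronic energy and a barrier is counted from the separated molecules, unless something else is named. This saddle point stands at a 24.4 kcal/mol barrier in electronic energy above the separated molecules at ωB97M-V/def2-TZVP//B3LYP-D3(BJ)/def2-SVP in the gas phase. The blind forecast of 23.0 kcal/mol for the barrier in electronic energy above the separated molecules at ωB97M-V/def2-TZVP//B3LYP-D3(BJ)/def2-SVP in the gas phase proved 1.4 kcal/mol too low, which counts as a hit.

What happens when the kind of energy changes? With zero-point energy, the step has a 23.7 kcal/mol barrier in electronic energy with zero-point energy above the separated molecules at ωB97M-V/def2-TZVP//B3LYP-D3(BJ)/def2-SVP in the gas phase. The enthalpy of activation is the heat content of the saddle point minus that of the separated molecules, with vibrational and thermal terms included. The enthalpy version of the step comes to a 23.7 kcal/mol barrier in enthalpy above the separated molecules at ωB97M-V/def2-TZVP//B3LYP-D3(BJ)/def2-SVP in the gas phase. Free energy then gives a 34.5 kcal/mol barrier in free energy (harmonic, 1 atm) above the separated molecules at ωB97M-V/def2-TZVP//B3LYP-D3(BJ)/def2-SVP in the gas phase. With the low modes after Grimme, the step has a 36.2 kcal/mol barrier in free energy (low modes after Grimme, 1 atm) above the separated molecules at ωB97M-V/def2-TZVP//B3LYP-D3(BJ)/def2-SVP in the gas phase. The other standard state gives a 32.6 kcal/mol barrier in free energy (harmonic, 1 M) above the separated molecules at ωB97M-V/def2-TZVP//B3LYP-D3(BJ)/def2-SVP in the gas phase.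

What hangs on the level of theory? Level after level on the same structures (the saddle point and the minima on both sides, from B3LYP-D3(BJ)/def2-SVP), the barrier in electronic energy above the separated molecules in the gas phase reads 12.4 kcal/mol at B3LYP-D3(BJ)/def2-SVP, 15.5 kcal/mol at B3LYP-D3(BJ)/def2-TZVP, 18.6 kcal/mol at PBE0-D3(BJ)/def2-TZVP, 22.0 kcal/mol at ωB97X-D/6-311+G(d,p) and 24.4 kcal/mol at ωB97M-V/def2-TZVP.

What does a continuum around the molecules do? At B3LYP-D3(BJ)/def2-SVP, in electronic energy, a conductor-like polarizable continuum model of acetonitrile in place of the gas phase lowers the barrier, counted from the separated molecules, by 1.7 kcal/mol, and at B3LYP-D3(BJ)/def2-SVP, in electronic energy, a conductor-like polarizable continuum model of toluene in place of the gas phase moves the barrier, counted from the separated molecules, by 0.8 kcal/mol: the two values count as about the same.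

Where does the step lead? The path ends with a -54.2 kcal/mol reaction energy in electronic energy between the minima at the two ends of the path at ωB97M-V/def2-TZVP//B3LYP-D3(BJ)/def2-SVP in the gas phase. The molecules have a -52.5 kcal/mol reaction energy in electronic energy between the separate, relaxed molecules of the two sides at ωB97M-V/def2-TZVP//B3LYP-D3(BJ)/def2-SVP in the gas phase. The blind forecast of -52.0 kcal/mol for the reaction energy in electronic energy between the separate, relaxed molecules of the two sides at ωB97M-V/def2-TZVP//B3LYP-D3(BJ)/def2-SVP in the gas phase proved 0.5 kcal/mol too high, which counts as a hit.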